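I start from the drawing: `FC(F)(F)c1cccc([C:9]#[N+:8][O-:4])c1.FC(F)(F)[C:7]#[CH:6]>>FC(F)(F)c1cccc(-[c:9]2[n:8][o:4][cH:6][c:7]2C(F)(F)F)c1`. C9 carries a benzene ring, and that ring bears a trifluoromethyl group meta to C9. C9 is bonded to N8, and N8 to O4. N8 has a formal plus charge and O4 a formal minus charge. In the other molecule, C7 carries a trifluoromethyl group and C6 carries a hydrogen. C7 and C6 share a triple bond.

As drawn, from left to right, this step is a 1,3-dipolar cycloaddition of a nitrile oxide to an alkyne.

I name the two molecules now. Partner A is `[O-:4][N+:8]#[C:9]c1cccc(C(F)(F)F)c1`, which bears O4, N8 and C9, and partner B is `[CH:6]#[C:7]C(F)(F)F`, which bears C6 and C7.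

Next, I list the changes. Two bonds form: C9-C7 and O4-C6. The new ring in the product has five atoms. I take the geometry next. How long are the two new bonds at the saddle point? The optimised structure has lengths of 2.30 Å for C9-C7 and 2.20 Å for O4-C6 at the transition state, along with a single imaginary frequency of 404i cm-1. I set that beside the other end, with C9-C7 at 1.44 Å at the product end of the path and O4-C6 at 1.33 Å.

Lengths alone leave me short, and I want bond orders. Here the bond orders are of Wiberg's kind, in the IAO basis and the charges are IAO charges, at B3LYP-D3(BJ)/def2-SVP. Which of the two new bonds has come further? C9-C7 and O4-C6 are about equally far along at the transition state, and on average the two forming bonds stand at 20% of their change in bond order at the transition state. Where does that put the saddle point on the path? The saddle point is early, and along the path the bonds change in one stage.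

I move on to the bonds already drawn in the partners. At the saddle point I find a bond order of 2.11 for C9-N8 at the transition state, a bond order of 1.42 for N8-O4 and a bond order of 2.58 for C7-C6.

Which partner gives electrons? Partner A has given up 0.06 e of charge at the transition state, and partner B has taken up 0.06 e of charge at the transition state. I check the frontier orbitals as well. The gap from the HOMO of partner A to the LUMO of partner B at B3LYP-D3(BJ)/def2-SVP, 6.5 eV, is smaller than the gap from the HOMO of partner B to the LUMO of partner A at B3LYP-D3(BJ)/def2-SVP, 6.9 eV.

That leaves the energy, and I fix the convention now: unless something else is named, barriers are counted from the complex of the two partners and given in free energy (low modes after Grimme, 1 atm), in the gas phase, at ωB97M-V/def2-TZVP//B3LYP-D3(BJ)/def2-SVP. How high is the climb? The calculation gives a 17.3 kcal/mol barrier at ωB97M-V/def2-TZVP//B3LYP-D3(BJ)/def2-SVP in the gas phase, in free energy (low modes after Grimme, 1 atm), above the complex of the two partners. Where does the step end? It ends with a reaction energy of -77.5 kcal/mol at ωB97M-V/def2-TZVP//B3LYP-D3(BJ)/def2-SVP in the gas phase, in free energy (low modes after Grimme, 1 atm), between the minima at the two ends of the path.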